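`c1cc([N+:9](=[CH2:1])[CH-:5][C:4]2=[C:8]([CH3:10])CCC2)co1`

H10-C1 forms in `c1cc([N+:9](=[CH2:1])[CH-:5][C:4]2=[C:8]([CH3:10])CCC2)co1>>c1cc([N:9]([CH3:1])/[CH:5]=[C:4]2/CCC[C:8]2=[CH2:10])co1`. H10-C10 breaks in the same step. H10 starts on the methyl carbon C10, attached to C8, and ends on C1, the methylene carbon on N9. Around them the drawing rearranges: N9-C1 drops to a single bond, C4-C5 rises to a double bond, C8-C4 drops to a single bond, and C10-C8 rises to a double bond. The formal charges on N9 and C5 vanish.

The step drawn here, read from left to right, is a [1,6] shift of hydrogen from a methyl group, cis to the dipole on the far carbon of the vinyl group, to the methylene end of a vinyl azomethine ylide, giving an N-methyl-1-aminodiene.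

How high is the saddle point between these two structures, and what becomes of that height when the kind of energy changes? Here the level is ωB97M-V/def2-TZVP//B3LYP-D3(BJ)/def2-SVP in the gas phase, energies are told in electronic energy and a barrier is measured from the reactant at its lowest located minimum, save where something else is named. The calculation places the saddle point at a 7.3 kcal/mol barrier in electronic energy above the reactant at its lowest located minimum at ωB97M-V/def2-TZVP//B3LYP-D3(BJ)/def2-SVP in the gas phase.

What happens once vibrations enter the count? Zero-point energy is the vibrational energy that a molecule keeps even in its ground state. Counting it, the climb comes to a 5.5 kcal/mol barrier in electronic energy with zero-point energy above the reactant at its lowest located minimum at ωB97M-V/def2-TZVP//B3LYP-D3(BJ)/def2-SVP in the gas phase. At B3LYP-D3(BJ)/def2-SVP in the gas phase, electronic energy with zero-point energy in place of electronic energy lowers the barrier, counted from the reactant at its lowest located minimum, by 1.8 kcal/mol.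

What does enthalpy make of the climb? Enthalpy comes next, at a 4.7 kcal/mol barrier in enthalpy above the reactant at its lowest located minimum at ωB97M-V/def2-TZVP//B3LYP-D3(BJ)/def2-SVP in the gas phase. At B3LYP-D3(BJ)/def2-SVP in the gas phase, enthalpy in place of electronic energy lowers the barrier, counted from the reactant at its lowest located minimum, by 2.6 kcal/mol.

And free energy? The harmonic treatment brings a 6.8 kcal/mol barrier in free energy (harmonic, 1 atm) above the reactant at its lowest located minimum at ωB97M-V/def2-TZVP//B3LYP-D3(BJ)/def2-SVP in the gas phase. At B3LYP-D3(BJ)/def2-SVP in the gas phase, free energy (harmonic, 1 atm) in place of electronic energy moves the barrier, counted from the reactant at its lowest located minimum, by 0.5 kcal/mol: the two values count as about the same.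

How does the treatment of low modes alter that free energy? With those modes handled after Grimme, the saddle point stands at a 6.5 kcal/mol barrier in free energy (low modes after Grimme, 1 atm) above the reactant at its lowest located minimum at ωB97M-V/def2-TZVP//B3LYP-D3(BJ)/def2-SVP in the gas phase.

What does the standard state do to these two free energies? The harmonic treatment has a 6.8 kcal/mol barrier in free energy (harmonic, 1 M) above the reactant at its lowest located minimum at ωB97M-V/def2-TZVP//B3LYP-D3(BJ)/def2-SVP in the gas phase. The treatment after Grimme has a 6.5 kcal/mol barrier in free energy (low modes after Grimme, 1 M) above the reactant at its lowest located minimum at ωB97M-V/def2-TZVP//B3LYP-D3(BJ)/def2-SVP in the gas phase.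

From where is the climb counted? Every height so far starts from the reactant at its lowest located minimum. The minimum at the reactant end of the path is a starting point of its own, and from it the calculation has a 7.0 kcal/mol barrier in electronic energy above the minimum at the reactant end of the path at ωB97M-V/def2-TZVP//B3LYP-D3(BJ)/def2-SVP in the gas phase.

Where does the step lead? It leads to `C=C1CCC/C1=C/N(C)c1ccoc1`. The step shows a reaction energy that comes to -29.3 kcal/mol in electronic energy between the minima at the two ends of the path at ωB97M-V/def2-TZVP//B3LYP-D3(BJ)/def2-SVP in the gas phase. The path shows a reaction energy that comes to -24.9 kcal/mol in electronic energy between the minima at the two ends of the path at B3LYP-D3(BJ)/def2-SVP in the gas phase.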